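What sits on the reacting atoms, before anyone assumes anything? The reaction as drawn settles that: `CC(=O)c1ccc(/[CH:2]=[S+:8]/[O-:7])cc1.FC(F)(F)[C:9]#[C:1]C(F)(F)F>>CC(=O)c1ccc([C@@H:2]2[S:8][O:7][C:1](C(F)(F)F)=[C:9]2C(F)(F)F)cc1`. C2 carries one hydrogen and a benzene ring, and that ring bears an acetyl group. C2 is double-bonded to S8, which carries the formal plus charge, and S8 is joined to O7, which carries the formal minus charge. C1 and C9 are the two alkyne carbons, and each bears a trifluoromethyl group. The product holds a five-membered ring of C2, S8, O7, C1 and C9. C2-C9 and O7-C1 are new bonds, C2-S8 drops to a single bond, and C9-C1 drops to a double bond.

The step drawn here, read from left to right, is a 1,3-dipolar cycloaddition of a sulfine (a thiocarbonyl oxide) to an alkyne.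

What could be guessed from this alone? The forecaster reasoned that the two trifluoromethyl groups would make the alkyne electron poor and lower its empty pi orbital. The forecaster thought, probably mistakenly, that C2 would be the more nucleophilic end of the dipole, which in a sulfine is usually the oxygen. The forecaster argued that this electronic match would favour the step. The acetyl group was expected to slow the step slightly. The barrier should come mainly from bending the linear alkyne and from partial loss of conjugation in the sulfine. For the energy of the whole change, the forecaster reasoned that two sigma bonds would replace one alkyne pi bond and the weak pi components of the sulfine. The weak sulfur-oxygen single bond and the alkene with its two trifluoromethyl groups should temper that gain. The forecaster concluded that the reaction would run downhill even so.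

A sceptic asks for the convention of any number: the level is ωB97M-V/def2-TZVP//B3LYP-D3(BJ)/def2-SVP in the gas phase and the energies are given in electronic energy, unless something else is named; a barrier is counted from the separated molecules. How high is the saddle point, where the reacting atoms form a ring of five atoms? The calculation places the step at an 11.7 kcal/mol barrier in electronic energy above the separated molecules at ωB97M-V/def2-TZVP//B3LYP-D3(BJ)/def2-SVP in the gas phase. On that height, the blind forecast of 11.0 kcal/mol for the barrier in electronic energy above the separated molecules at ωB97M-V/def2-TZVP//B3LYP-D3(BJ)/def2-SVP in the gas phase was 0.7 kcal/mol too low, which counts as a hit.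

Is the bare electronic energy enough? Zero-point motion brings a 12.4 kcal/mol barrier in electronic energy with zero-point energy above the separated molecules at ωB97M-V/def2-TZVP//B3LYP-D3(BJ)/def2-SVP in the gas phase. The enthalpy of activation is the heat content of the saddle point minus that of the separated molecules, with zero-point and thermal energy included. On that measure the step has a 12.1 kcal/mol barrier in enthalpy above the separated molecules at ωB97M-V/def2-TZVP//B3LYP-D3(BJ)/def2-SVP in the gas phase.

What does free energy do? Going from electronic energy to free energy (harmonic, 1 atm) at B3LYP-D3(BJ)/def2-SVP in the gas phase raises the barrier, counted from the separated molecules, by 14.7 kcal/mol. The step then has a 26.4 kcal/mol barrier in free energy (harmonic, 1 atm) above the separated molecules at ωB97M-V/def2-TZVP//B3LYP-D3(BJ)/def2-SVP in the gas phase. Does the treatment of the low modes matter? Handled after Grimme, they give a 27.0 kcal/mol barrier in free energy (low modes after Grimme, 1 atm) above the separated molecules at ωB97M-V/def2-TZVP//B3LYP-D3(BJ)/def2-SVP in the gas phase. The standard state remains to be asked about. With harmonic modes, that choice yields a 24.5 kcal/mol barrier in free energy (harmonic, 1 M) above the separated molecules at ωB97M-V/def2-TZVP//B3LYP-D3(BJ)/def2-SVP in the gas phase. With the low modes after Grimme, it yields a 25.1 kcal/mol barrier in free energy (low modes after Grimme, 1 M) above the separated molecules at ωB97M-V/def2-TZVP//B3LYP-D3(BJ)/def2-SVP in the gas phase.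

Where does the step lead? The path shows a -54.0 kcal/mol reaction energy in electronic energy between the minima at the two ends of the path at ωB97M-V/def2-TZVP//B3LYP-D3(BJ)/def2-SVP in the gas phase. Its ends also give a -59.8 kcal/mol reaction energy in electronic energy between the minima at the two ends of the path at B3LYP-D3(BJ)/def2-SVP in the gas phase. The two sides give a -59.0 kcal/mol reaction energy in electronic energy between the separate, relaxed molecules of the two sides at ωB97M-V/def2-TZVP//B3LYP-D3(BJ)/def2-SVP in the gas phase. The blind forecast of -38.0 kcal/mol for the reaction energy in electronic energy between the separate, relaxed molecules of the two sides at ωB97M-V/def2-TZVP//B3LYP-D3(BJ)/def2-SVP in the gas phase was 21.0 kcal/mol too high.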